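In `COC(=O)[C:5]1=[CH:3][CH:9]=[CH:6]C1` the ring carbon C5 bears the methyl ester group and is doubly bonded to C3; C9 and C6 complete the diene, and a methylene group joins C6 back to C5 in a five-membered ring. In `C[CH:2]=[O:8]` the carbonyl carbon C2 carries a methyl group and a hydrogen atom. On the way to `COC(=O)[C@:5]12C[C@H:6]([CH:9]=[CH:3]1)[C@H:2](C)[O:8]2` the bonds C6-C2 and C5-O8 form. C6-C9, C3-C5 and C2-O8 each drop to a single bond, and C9-C3 rises to a double bond. The reacting atoms form a ring of six atoms at the transition state, which is endo.

The forecaster reasoned that the ester group draws electron density out of the diene. It reasoned that the aldehyde carbonyl is itself poor in electrons, so that neither partner would supply the density that makes a cycloaddition easy. With no acid on the aldehyde, the climb was expected to exceed that of an all-carbon cycloaddition of cyclopentadiene. For the reaction energy the forecaster argued that two new sigma bonds and one remaining alkene should outweigh the three pi bonds given up. It thought that the strength of the carbonyl pi bond and the bicyclic frame would take something away from that release.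

A convention comes before any energy: unless something else is named, an energy here is an electronic energy at ωB97M-V/def2-TZVP on geometries from B3LYP-D3(BJ)/def2-SVP in the gas phase, and a barrier is counted from the separated molecules. For this saddle point the calculation finds a barrier of 24.0 kcal/mol in electronic energy above the separated molecules at ωB97M-V/def2-TZVP//B3LYP-D3(BJ)/def2-SVP in the gas phase. On the height of the climb, the blind forecast of 27.0 kcal/mol for the barrier in electronic energy above the separated molecules at ωB97M-V/def2-TZVP//B3LYP-D3(BJ)/def2-SVP in the gas phase was 3.0 kcal/mol too high. The two sides of the equation are separated by a reaction energy in electronic energy between the separate, relaxed molecules of the two sides at ωB97M-V/def2-TZVP//B3LYP-D3(BJ)/def2-SVP in the gas phase that comes to -6.2 kcal/mol. The blind forecast of -24.0 kcal/mol for the reaction energy in electronic energy between the separate, relaxed molecules of the two sides at ωB97M-V/def2-TZVP//B3LYP-D3(BJ)/def2-SVP in the gas phase was 17.8 kcal/mol too low.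

The first thing that can be varied is the starting point of the count. The two partners form a complex on their approach, and the same saddle point then stands at a barrier of 28.0 kcal/mol in electronic energy above the complex of the two partners at ωB97M-V/def2-TZVP//B3LYP-D3(BJ)/def2-SVP in the gas phase. At the level of the geometries themselves, counted from the complex of the two partners the barrier in electronic energy at B3LYP-D3(BJ)/def2-SVP in the gas phase is 6.3 kcal/mol higher than counted from the separated molecules. One caution: in a basis of this size each partner borrows the other's basis functions once the two are close, which lowers the complex and the transition state by a few kcal/mol against the separated molecules (basis-set superposition).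

The second is the level of theory, with the geometries kept: on the geometries optimised at B3LYP-D3(BJ)/def2-SVP, the saddle point's and those of the minima on both sides, the barrier in electronic energy above the separated molecules in the gas phase comes to 21.0 kcal/mol at B3LYP-D3(BJ)/def2-SVP, 20.2 kcal/mol at B3LYP-D3(BJ)/6-31G(d), 24.0 kcal/mol at M06-2X/6-311+G(d,p), 20.9 kcal/mol at PBE0-D3(BJ)/def2-TZVP and 24.0 kcal/mol at ωB97M-V/def2-TZVP. Each level can be compared with that of the geometries. Set against B3LYP-D3(BJ)/def2-SVP, B3LYP-D3(BJ)/6-31G(d)//B3LYP-D3(BJ)/def2-SVP moves the barrier, counted from the separated molecules, by 0.8 kcal/mol, which counts as about the same, both in electronic energy in the gas phase. Set against B3LYP-D3(BJ)/def2-SVP, PBE0-D3(BJ)/def2-TZVP//B3LYP-D3(BJ)/def2-SVP moves the barrier, counted from the separated molecules, by 0.2 kcal/mol, which counts as about the same, both in electronic energy in the gas phase. Set against B3LYP-D3(BJ)/def2-SVP, M06-2X/6-311+G(d,p)//B3LYP-D3(BJ)/def2-SVP raises the barrier, counted from the separated molecules, by 3.0 kcal/mol, both in electronic energy in the gas phase.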